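`C[O:4][CH2:9][CH2:6]C`

Three bonds carry this step: C9-H9 breaks, C6-C9 breaks, and C6-H9 forms. The starting ether is `C[O:4][CH2:9][CH2:6]C`. C9 sits next to the oxygen O4 and holds both the hydrogen H9 and the neighbouring methylene carbon C6. H9 moves from C9 across to C6, and C6 lets go of C9 in the same step. What leaves is ethane, `C[CH3:6]`. What stays is `C[O+:4]=[CH-:9]`, a fragment drawn with a positive formal charge on O4 and a negative one on C9; as drawn, C9-O4 rises to a double bond.

At the saddle point C9, H9 and C6 form a three-membered ring of reacting atoms, and C9-O4 lies outside that ring. A closed-shell ether is here split into an alkane and a fragment with only two substituents left on C9.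

How high is the climb to such a saddle point? And how does the answer depend on the level named beside it? A word on conventions comes in at this point: unless something else is named, an energy here is an electronic energy at B3LYP-D3(BJ)/def2-SVP in the gas phase, and a barrier is counted from the minimum at the reactant end of the path.

The saddle point and the minima on both sides were optimised at B3LYP-D3(BJ)/def2-SVP, and every other level is a single point on those structures. For the climb, the optimised structures yield a barrier of 82.6 kcal/mol in electronic energy above the minimum at the reactant end of the path at B3LYP-D3(BJ)/def2-SVP in the gas phase. The other end of the path lies at a reaction energy in electronic energy between the minima at the two ends of the path at B3LYP-D3(BJ)/def2-SVP in the gas phase that comes to 67.4 kcal/mol.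

What does each of the other levels say? Take the closest relative by name: the calculation gives a barrier of 82.3 kcal/mol in electronic energy above the minimum at the reactant end of the path at B3LYP/def2-SVP//B3LYP-D3(BJ)/def2-SVP in the gas phase. Set against the geometry's own level, in electronic energy in the gas phase, the change from B3LYP-D3(BJ)/def2-SVP to B3LYP/def2-SVP//B3LYP-D3(BJ)/def2-SVP moves the barrier, counted from the minimum at the reactant end of the path, by 0.2 kcal/mol, which counts as about the same.

Next in line, this saddle point shows a barrier of 87.6 kcal/mol in electronic energy above the minimum at the reactant end of the path at M06-2X/def2-TZVP//B3LYP-D3(BJ)/def2-SVP in the gas phase. As for the shift, in electronic energy in the gas phase, the change from B3LYP-D3(BJ)/def2-SVP to M06-2X/def2-TZVP//B3LYP-D3(BJ)/def2-SVP raises the barrier, counted from the minimum at the reactant end of the path, by 5.0 kcal/mol. This level also has a reaction energy in electronic energy between the minima at the two ends of the path at M06-2X/def2-TZVP//B3LYP-D3(BJ)/def2-SVP in the gas phase that comes to 67.2 kcal/mol.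

The remaining level assigns a barrier of 86.8 kcal/mol in electronic energy above the minimum at the reactant end of the path at ωB97M-V/def2-TZVP//B3LYP-D3(BJ)/def2-SVP in the gas phase. For the two ends of the path it finds a reaction energy in electronic energy between the minima at the two ends of the path at ωB97M-V/def2-TZVP//B3LYP-D3(BJ)/def2-SVP in the gas phase that comes to 65.0 kcal/mol. As for its shift, in electronic energy in the gas phase, the change from B3LYP-D3(BJ)/def2-SVP to ωB97M-V/def2-TZVP//B3LYP-D3(BJ)/def2-SVP raises the barrier, counted from the minimum at the reactant end of the path, by 4.2 kcal/mol.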